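I read the drawing: `C/[N+:3]([O-:6])=[CH:5]/c1ccccc1F.C[C:9]#[C:8]C(F)(F)F>>C[N:3]1[O:6][C:9](C)=[C:8](C(F)(F)F)[C@@H:5]1c1ccccc1F`. C5 carries one hydrogen and the fluorinated phenyl ring. N3, next to it, carries a methyl group and O6. C8 carries the trifluoromethyl group. C9 carries a methyl group. As drawn, from left to right, this step is a 1,3-dipolar cycloaddition of a nitrone to an alkyne. I commit to the bonds. C5-C8 and O6-C9 form. C5-N3 drops to a single bond. C8-C9 is drawn triple on the left and double on the right. The product ring holds five atoms: N3, O6, C9, C8 and C5.

How high should the climb be? The forecaster reasoned, probably mistakenly, that the trifluoromethyl group would make C8 the electrophilic end of the triple bond; that end is more likely the far carbon, C9. It reasoned that C5 should pair with C8, while O6 should attack C9. That match should ease the barrier. It expected the substituents on both alkyne carbons and the aryl group on C5 to work against that. The forecaster thought the aryl group would give up part of its conjugation on the way up. As for the energy of the whole step, the forecaster reasoned that trading a carbon-nitrogen pi bond and an alkyne pi bond for two new single bonds should release energy. It expected the weak nitrogen-oxygen bond and the lost aryl conjugation to temper that gain.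

I fix my convention: unless something else is named, barriers are counted from the separated molecules and given in electronic energy, in the gas phase, at ωB97M-V/def2-TZVP//B3LYP-D3(BJ)/def2-SVP. In the calculation the climb is a 10.1 kcal/mol barrier in electronic energy above the separated molecules at ωB97M-V/def2-TZVP//B3LYP-D3(BJ)/def2-SVP in the gas phase. The blind forecast of 23.0 kcal/mol for the barrier in electronic energy above the separated molecules at ωB97M-V/def2-TZVP//B3LYP-D3(BJ)/def2-SVP in the gas phase came out 12.9 kcal/mol too high.

Now I change the kind of energy, one step at a time. With zero-point energy I reach a 10.9 kcal/mol barrier in electronic energy with zero-point energy above the separated molecules at ωB97M-V/def2-TZVP//B3LYP-D3(BJ)/def2-SVP in the gas phase. Enthalpy gives a 10.5 kcal/mol barrier in enthalpy above the separated molecules at ωB97M-V/def2-TZVP//B3LYP-D3(BJ)/def2-SVP in the gas phase. The free energy of activation is the free-energy difference between the saddle point and the separated molecules at a chosen temperature and standard state. The harmonic treatment gives a 23.7 kcal/mol barrier in free energy (harmonic, 1 atm) above the separated molecules at ωB97M-V/def2-TZVP//B3LYP-D3(BJ)/def2-SVP in the gas phase. Grimme's treatment of the low modes gives a 24.8 kcal/mol barrier in free energy (low modes after Grimme, 1 atm) above the separated molecules at ωB97M-V/def2-TZVP//B3LYP-D3(BJ)/def2-SVP in the gas phase. On the molar standard state I write down a 21.8 kcal/mol barrier in free energy (harmonic, 1 M) above the separated molecules at ωB97M-V/def2-TZVP//B3LYP-D3(BJ)/def2-SVP in the gas phase and a 22.9 kcal/mol barrier in free energy (low modes after Grimme, 1 M) above the separated molecules at ωB97M-V/def2-TZVP//B3LYP-D3(BJ)/def2-SVP in the gas phase.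

Next I keep the structures and change the method: keeping the structures of the saddle point and of the minima on both sides as B3LYP-D3(BJ)/def2-SVP gave them, the barrier in electronic energy above the separated molecules in the gas phase is 5.8 kcal/mol at B3LYP-D3(BJ)/def2-SVP, 11.9 kcal/mol at B3LYP-D3(BJ)/def2-TZVP, 12.7 kcal/mol at M06-2X/def2-TZVP and 10.1 kcal/mol at ωB97M-V/def2-TZVP. I compare each with the method of the geometry. From B3LYP-D3(BJ)/def2-SVP to B3LYP-D3(BJ)/def2-TZVP//B3LYP-D3(BJ)/def2-SVP the barrier, counted from the separated molecules, rises by 6.1 kcal/mol; both barriers are in electronic energy in the gas phase. From B3LYP-D3(BJ)/def2-SVP to M06-2X/def2-TZVP//B3LYP-D3(BJ)/def2-SVP the barrier, counted from the separated molecules, rises by 6.9 kcal/mol; both barriers are in electronic energy in the gas phase.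

The medium comes last. Going from the gas phase to a conductor-like polarizable continuum model of acetonitrile at B3LYP-D3(BJ)/def2-SVP, in electronic energy, raises the barrier, counted from the separated molecules, by 3.2 kcal/mol. Going from the gas phase to the SMD (solvation model based on density) continuum model of acetonitrile at B3LYP-D3(BJ)/def2-SVP, in electronic energy, raises the barrier, counted from the separated molecules, by 3.1 kcal/mol. Going from the gas phase to a conductor-like polarizable continuum model of toluene at B3LYP-D3(BJ)/def2-SVP, in electronic energy, raises the barrier, counted from the separated molecules, by 1.7 kcal/mol. Going from the gas phase to the SMD (solvation model based on density) continuum model of toluene at B3LYP-D3(BJ)/def2-SVP, in electronic energy, raises the barrier, counted from the separated molecules, by 2.5 kcal/mol.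

Where does the step lead? The path ends in a reaction energy that comes to -44.8 kcal/mol in electronic energy between the minima at the two ends of the path at ωB97M-V/def2-TZVP//B3LYP-D3(BJ)/def2-SVP in the gas phase. It also carries a reaction energy that comes to -38.7 kcal/mol in electronic energy between the minima at the two ends of the path at B3LYP-D3(BJ)/def2-SVP in the gas phase. The two sides show a reaction energy that comes to -53.2 kcal/mol in electronic energy between the separate, relaxed molecules of the two sides at ωB97M-V/def2-TZVP//B3LYP-D3(BJ)/def2-SVP in the gas phase. The blind forecast of -40.0 kcal/mol for the reaction energy in electronic energy between the separate, relaxed molecules of the two sides at ωB97M-V/def2-TZVP//B3LYP-D3(BJ)/def2-SVP in the gas phase came out 13.2 kcal/mol too high.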